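`N#C[C:1]1(C#N)[CH2:7][N:8]1c1ccc(C(=O)C(F)(F)F)cc1>>N#C[C-:1](C#N)[N+:8](c1ccc(C(=O)C(F)(F)F)cc1)=[CH2:7]`

`N#C[C:1]1(C#N)[CH2:7][N:8]1c1ccc(-c2ccc(Cl)cc2)cc1>>N#C[C-:1](C#N)[N+:8](c1ccc(-c2ccc(Cl)cc2)cc1)=[CH2:7]`

As drawn, from left to right, either reaction is a ring opening of an aziridine to an azomethine ylide.

The single change between the two structures lies on the benzene ring attached to N8, at the ring carbon para to N8: the trifluoroacetyl member carries a trifluoroacetyl group there, the 4-chlorophenyl member a 4-chlorophenyl group. Every other atom of the two reactants is the same. Each reactant holds a three-membered ring made up of C1, C7 and N8. C1 bears two cyano groups, C7 is a methylene carbon, and N8 bears the benzene ring. In the trifluoroacetyl member, the para ring carbon is bonded to a carbonyl carbon, which in turn bears a trifluoromethyl group. In the 4-chlorophenyl member, the same ring carbon is bonded to a second benzene ring, with chlorine para to the bond between the two rings.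

In both reactions C1-C7 breaks, and N8-C7 rises to a double bond. N8 stays bonded to C1. The changed group stands on neither a reacting atom nor a neighbour of one: the benzene ring lies between it and N8. Each product is an open chain of C7, N8 and C1, with a terminal methylene at C7, a formal positive charge on N8, and a formal negative charge on C1, which still carries both cyano groups. The benzene ring and the changed group stay in place on N8.

A gap is called only where it is larger than 1.0 kcal/mol; every barrier below is an electronic energy in the gas phase; one set of geometries, from B3LYP-D3(BJ)/def2-SVP, serves both levels; for either member a barrier is the height above the reactant at its lowest located minimum.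

At B3LYP-D3(BJ)/def2-SVP, the trifluoroacetyl member has a barrier of 25.1 kcal/mol and the 4-chlorophenyl member one of 24.3 kcal/mol; the gap, 0.8 kcal/mol, is too close to call.

For the trifluoroacetyl member the barrier at ωB97M-V/def2-TZVP is 33.5 kcal/mol, for the 4-chlorophenyl member it is 32.4 kcal/mol, a gap of 1.1 kcal/mol with the 4-chlorophenyl member as the lower.

The trifluoroacetyl member's barrier moves by +8.4 kcal/mol from B3LYP-D3(BJ)/def2-SVP to ωB97M-V/def2-TZVP, the 4-chlorophenyl member's by +8.1 kcal/mol; the gap between the two, counted as the 4-chlorophenyl member's barrier less the trifluoroacetyl member's, changes from -0.8 kcal/mol to -1.1 kcal/mol, by 0.3 kcal/mol.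

With 90 pairs of 50 reactions of this class counted, a single barrier moves by a median of 8.2 kcal/mol, the gap of a pair by a median of 0.2 kcal/mol, signs left aside; eight of ten gaps keep within 0.3 kcal/mol; 16 of the pairs have a gap that is called at B3LYP-D3(BJ)/def2-SVP: at ωB97M-V/def2-TZVP the order is kept in 16 of these, turned round in none and too close to call in none; this pair is one of those counted.

Should a further pair of this class come up, the gap at B3LYP-D3(BJ)/def2-SVP stands for the gap at ωB97M-V/def2-TZVP, give or take 0.3 kcal/mol in eight cases of ten; the barriers themselves move at least twice as far: 8.2 kcal/mol in the median against 0.2 kcal/mol; the 0.3 kcal/mol comes from the spread of the gaps' moves and holds nothing of the error of either level.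

For this pair the gap's move is 0.3 kcal/mol: within the 0.3 kcal/mol of eight in ten; the order of the two is too close to call at B3LYP-D3(BJ)/def2-SVP and called at ωB97M-V/def2-TZVP, with the 4-chlorophenyl member the lower.

How often such an estimate holds was counted on some computed cases of the class; for further cases it may hold less often.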